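What happens to the atoms of this imine in the step below, and how high is its barrier?

The groups on the reacting atoms can be read straight from the drawing: `CC/[N:8]=[CH:3]/[C:5]1=[C:4]([CH3:9])CCC1>>CC[NH:8]/[CH:3]=[C:5]1/CCC[C:4]1=[CH2:9]`. The step drawn here, read from left to right, is a [1,5] sigmatropic shift of hydrogen from a methyl group, cis to the imine carbon and facing the lone pair of nitrogen, to the nitrogen of a 1-azadiene, giving a dienamine. Take the nitrogen end of the reactant. N8 carries an ethyl group and is joined by a double bond to C3, and C3 bears one hydrogen and is bonded to C5. C5 and C4 are the two ends of a ring double bond, and the five-membered carbocycle is completed by three methylene groups between them. C4 also carries the methyl carbon C9, and H9 is one of the three hydrogens on C9. H9 is the atom that changes partners: H9-C9 breaks and H9-N8 forms. In the same step, C9-C4 rises to a double bond, C5-C3 rises to a double bond, C4-C5 drops to a single bond and C3-N8 drops to a single bond. The product, `[CH2:9]=[C:4]1CCC/[C:5]1=[CH:3]/[NH:8]CC`, has a new N-H bond at N8, now an amine nitrogen bearing the ethyl group, and a methylene end at C4, with C9 standing outside the ring.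

Measured from the reactant at its lowest located minimum, the two barriers share one level, B3LYP-D3(BJ)/def2-SVP, which also gave geometries and harmonic frequencies; the gas counts as ideal, 1 atm, 298.15 K; in this class one molecule passes through the saddle point. To the electronic barrier are added the changes in zero-point energy and thermal enthalpy and the entropy term, which is minus the temperature times the change in entropy. The electronic barrier of this step, 29.4 kcal/mol, becomes 27.4 kcal/mol in free energy: the correction amounts to -2.0 kcal/mol. 193 of this class's steps give a median correction of -1.8 kcal/mol; their middle four fifths span -2.2 kcal/mol to -1.2 kcal/mol; the step told here lies inside that range. Take 1.8 kcal/mol off a further step's electronic barrier to estimate its barrier in free energy; of the class's counted steps at least four in five lay within the margin, 0.6 kcal/mol. On this step the rule predicts 27.6 kcal/mol, the calculation finds 27.4 kcal/mol, 0.2 kcal/mol away, inside the margin.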